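`Cl[C:7]1=[CH:2][CH:3]=[CH:6]C1.C1COC([CH:4]=[O:1])O1>>Cl[C@@:7]12C[C@@H:6]([CH:3]=[CH:2]1)[C@H:4](C1OCCO1)[O:1]2`

`Cl[C:7]1=[CH:2][CH:3]=[CH:6]C1.c1coc([CH:4]=[O:1])n1>>Cl[C@:7]12C[C@H:6]([CH:3]=[CH:2]1)[C@@H:4](c1ncco1)[O:1]2`

Read from left to right, both reactions drawn here are of one class: each is a hetero-Diels-Alder reaction of a diene with a heterodienophile.

The single change between the two structures is the group on C4: the 1,3-dioxolan-2-yl member carries a saturated five-membered ring with two oxygen atoms, bonded to C4 through the ring carbon between them, and the oxazol-2-yl member carries an unsaturated five-membered ring with one oxygen and one nitrogen, bonded to C4 through the ring carbon between those two. In each member that group belongs to an aldehyde, whose carbonyl is C4 and O1, and it stands directly on an atom that gains a bond. The partner is the same in both: a cyclopentadiene with chlorine on C7, with double bonds C7-C2 and C3-C6 and a methylene carbon closing the ring between C6 and C7. Two bonds form, C6-C4 and C7-O1, and no bond breaks. C4-O1 drops to a single bond, C6-C3 and C2-C7 drop to single bonds, and C3-C2 rises to a double bond. Each product is a bridged bicyclic ether: C7 and C6 are the bridgeheads, joined by the methylene carbon, by C2 and C3, and by O1 and C4. C7 keeps its chlorine, and C4 keeps its hydrogen and its ring substituent.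

A barrier means, for both members, the height above the separated molecules; the numbers compared are electronic energies in the gas phase; both levels use one set of geometries, optimised at B3LYP-D3(BJ)/def2-SVP; which barrier is the lower is said only for gaps over 1.0 kcal/mol. The members are compared by their exo transition states, and the endo ones are left out.

For the 1,3-dioxolan-2-yl member the barrier at B3LYP-D3(BJ)/def2-SVP is 9.0 kcal/mol, for the oxazol-2-yl member it is 15.4 kcal/mol; the gap is 6.4 kcal/mol, and the lower barrier is the 1,3-dioxolan-2-yl member's.

At ωB97M-V/def2-TZVP one finds a barrier of 14.2 kcal/mol for the 1,3-dioxolan-2-yl member and of 17.9 kcal/mol for the oxazol-2-yl member: the 1,3-dioxolan-2-yl member has the lower barrier, by 3.7 kcal/mol.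

The barriers move by +5.2 kcal/mol for the 1,3-dioxolan-2-yl member and by +2.5 kcal/mol for the oxazol-2-yl member between B3LYP-D3(BJ)/def2-SVP and ωB97M-V/def2-TZVP; with its sign, as the oxazol-2-yl member's barrier less the 1,3-dioxolan-2-yl member's, the gap reads +6.4 kcal/mol and then +3.7 kcal/mol: a move of 2.7 kcal/mol.

Taking the counted pairs of the class together, 761 pairs of 832 reactions, barriers move by 5.4 kcal/mol in the median, gaps by 0.5 kcal/mol, each taken without its sign; in eight of ten pairs the gap moves by 1.0 kcal/mol at most; the order that is called at B3LYP-D3(BJ)/def2-SVP, in 535 pairs, stands at ωB97M-V/def2-TZVP in 495, is turned round in 1 and is too close to call in 39; this pair is one of those counted.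

If a further pair of this class is in question, carry the gap over from B3LYP-D3(BJ)/def2-SVP to ωB97M-V/def2-TZVP unchanged and allow 1.0 kcal/mol, which covers eight cases of ten; against a gap's 0.5 kcal/mol, a barrier's own median move is 5.4 kcal/mol: twice as much or more; what is counted is what the change of level does to a pair's gap, not the error of either level.

Here the gap moves by 2.7 kcal/mol, which is beyond the allowance of 1.0 kcal/mol; the 1,3-dioxolan-2-yl member has the lower barrier at B3LYP-D3(BJ)/def2-SVP and at ωB97M-V/def2-TZVP alike: the order holds.

How often such an estimate holds was counted on some computed cases of the class; for further cases it may hold less often.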